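On the reacting atoms of `C[Si](C)(C)[CH:1]=[N+:6]=[N-:8].C/[CH:7]=[CH:2]/C=O>>C[Si](C)(C)[C@@H:1]1[N:6]=[N:8][C@@H:7](C)[C@@H:2]1C=O` the groups are easy to pick out: a trimethylsilyl group on the carbon of the diazo partner, and a methyl group and an aldehyde group on the two alkene carbons.

The step drawn here, read from left to right, is a 1,3-dipolar cycloaddition of a diazo compound to an alkene.

The diazo partner is trimethylsilyldiazomethane. Its carbon C1 carries the silyl group and one hydrogen, and it is joined to the middle nitrogen N6. That nitrogen is drawn with a positive formal charge, and the end nitrogen N8 with a negative one. The alkene partner is crotonaldehyde, drawn trans. C7 carries the methyl group and one hydrogen. C2 carries the aldehyde group and one hydrogen, so the aldehyde carbon stands right next to a reacting atom and stays outside the new ring.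

Two bonds form in this step: C1-C2 and N8-C7. As drawn, the silyl-bearing carbon joins the aldehyde-bearing carbon, and the end nitrogen joins the methyl-bearing carbon. C1-N6 drops to a single bond, and C2-C7 drops to a single bond. N6-N8 is drawn as a double bond on both sides of the arrow. The aldehyde group keeps its carbon-oxygen double bond as drawn, and the three methyl groups on silicon are untouched.

The product, `C[C@@H:7]1[N:8]=[N:6][C@@H:1]([Si](C)(C)C)[C@H:2]1C=O`, is a cyclic azo compound with no formal charges. Its ring runs C1, N6, N8, C7, C2 and back to C1. Each of the three ring carbons carries one hydrogen and one group, and each is drawn with a defined configuration: the silyl group on C1 beside N6, the methyl group on C7 beside N8, and the aldehyde group on C2 between the other two carbons.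

At the saddle point the reacting atoms form a ring of five atoms, and the aldehyde group is turned s-trans to the reacting C2-C7 double bond. The path was followed from that saddle point down to both ends, which leaves one question for this step: how far have C1-C2 and N8-C7 come at the saddle point?

How far a bond has come means the share that it has made of its change in Wiberg bond order between the path's two ends; energies are electronic, at B3LYP-D3(BJ)/def2-SVP, in the gas phase, counted from the complex of the two partners. 20.0 kcal/mol up to the saddle point, -13.1 kcal/mol from end to end of the path. The saddle point in numbers: C1-C2 2.25 Å (bond order 0.36) and N8-C7 2.06 Å (bond order 0.42). There the two forming bonds have come 41% of their way on the mean; in its class, 657 steps computed alike, the median is 34% and eight of ten lie between 27% and 39%: this step lies over the upper end of that span. Of these steps the half with a reaction energy of -23.3 kcal/mol or under has its saddle points at a median of 32%, the other half at 37%: in this class the bonds have come less far at the saddle points of the more downhill steps; this step is of the less downhill half. Its class beside two others computed alike, in the order of their median reaction energies; each gives that median and the median of how far the bonds have come at the saddle points: a 1,3-dipolar cycloaddition of a diazo compound to an alkyne, 233 steps: -44.0 kcal/mol, 27%; this step's class, 657 steps: -23.3 kcal/mol, 34%; a 1,3-shift of a silyl group from nitrogen to oxygen, 46 steps: +9.2 kcal/mol, 51%. Eight of ten or more of the steps of this step's class keep within 7 points of its median; allow for as much on a next step of the class; less far the more downhill that next step is. For steps of this kind the more reliable ωB97M-V/def2-TZVP puts the reaction energy about 8 kcal/mol lower than B3LYP-D3(BJ)/def2-SVP does, which would make it about -21 kcal/mol for this step. At ωB97M-V/def2-TZVP the median reaction energy for this step's class would be about -31 kcal/mol in place of -23.3 kcal/mol.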